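In `Fc1ccc([N:2]=[N+:7]=[N-:5])cc1.CCOC(=O)C[C:8]#[CH:6]>>CCOC(=O)C[c:8]1[n:2](-c2ccc(F)cc2)[n:7][n:5][cH:6]1`, the groups around the reacting atoms can be read straight from the drawing. N2, the azide nitrogen bonded to the aromatic ring, carries a fluorophenyl group, with the fluorine para to the azide. N7 is the central nitrogen of the azide and N5 its terminal nitrogen, which bears no substituent. On the alkyne, C6 is the terminal carbon and bears a hydrogen, whereas C8 bears a methylene group that links it to the ethyl ester. As drawn, from left to right, this step is a 1,3-dipolar cycloaddition of an azide to an alkyne. Two bonds form as drawn, N2-C8 and N5-C6. The product is drawn with a five-membered ring of three nitrogens and two carbons, in which the fluorophenyl group and the methylene group stand on neighbouring ring atoms.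

The saddle point and the minima on both sides of this step were optimised at B3LYP-D3(BJ)/def2-SVP, and every other level discussed here is a single point on those geometries. What barrier does this saddle point have at each level, and what reaction energy? How far does each barrier lie from the value at the level of the geometries? The discussion concerns this one saddle point, and which level is right remains an open question.

The setting, unless another is named: electronic energy, B3LYP-D3(BJ)/def2-SVP, the gas phase, with a barrier measured from the separated molecules. For the optimised structures, the calculation finds a 10.4 kcal/mol barrier above the separated molecules, in electronic energy at B3LYP-D3(BJ)/def2-SVP in the gas phase. Across the whole step, it gives a reaction energy of -74.1 kcal/mol between the separate, relaxed molecules of the two sides, in electronic energy at B3LYP-D3(BJ)/def2-SVP in the gas phase.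

One set of single points yields a 10.9 kcal/mol barrier above the separated molecules, in electronic energy at PBE0-D3(BJ)/def2-SVP//B3LYP-D3(BJ)/def2-SVP in the gas phase. For the two sides of the step, the same set yields a reaction energy of -82.9 kcal/mol between the separate, relaxed molecules of the two sides, in electronic energy at PBE0-D3(BJ)/def2-SVP//B3LYP-D3(BJ)/def2-SVP in the gas phase. With B3LYP-D3(BJ)/def2-SVP as the reference, PBE0-D3(BJ)/def2-SVP//B3LYP-D3(BJ)/def2-SVP moves the barrier, counted from the separated molecules, by no more than 0.5 kcal/mol, in electronic energy in the gas phase: the two values count as about the same.

On the same saddle point, a second set of single points comes to a 19.3 kcal/mol barrier above the separated molecules, in electronic energy at ωB97X-D/def2-TZVP//B3LYP-D3(BJ)/def2-SVP in the gas phase. Between the two sides, the calculation arrives at a reaction energy of -73.0 kcal/mol between the separate, relaxed molecules of the two sides, in electronic energy at ωB97X-D/def2-TZVP//B3LYP-D3(BJ)/def2-SVP in the gas phase. With B3LYP-D3(BJ)/def2-SVP as the reference, ωB97X-D/def2-TZVP//B3LYP-D3(BJ)/def2-SVP gives a barrier, counted from the separated molecules, that is 8.9 kcal/mol higher, in electronic energy in the gas phase.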